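`COc1ccccc1[C:2]1=[C:3](C)[CH2:1][S@@:5](=O)[O:4][CH2:6]1>>COc1ccccc1[C:2]([C:3](C)=[CH2:1])=[CH2:6].O=[S:5]=[O:4]`

`C[C:3]1=[C:2](c2cccc([N+](=O)[O-])c2)[CH2:6][O:4][S@@:5](=O)[CH2:1]1>>C[C:3]([C:2](c1cccc([N+](=O)[O-])c1)=[CH2:6])=[CH2:1].O=[S:5]=[O:4]`

Taken from left to right as drawn, the one reaction is a retro-hetero-Diels-Alder loss of sulfur dioxide from a sultine to a diene and so is the other.

One thing differs between the two sultines: the aryl group on C2, a 2-methoxyphenyl group in the 2-methoxyphenyl member and a 3-nitrophenyl group in the 3-nitrophenyl member. On the left-hand side each member has one molecule, a six-membered ring that runs C1, S5, O4, C6, C2, C3 and back to C1, with a double bond between C2 and C3. On the right-hand side each member has two molecules: the open-chain diene, which carries C1, C3, C2 and C6 in a row, and sulfur dioxide, which carries S5 and O4. C1-S5 breaks and C6-O4 breaks. C1-C3 rises to a double bond, C2-C6 rises to a double bond and O4-S5 rises to a double bond, while C3-C2 drops to a single bond. The aryl group stands directly on C2, an atom whose bonds change. On the left-hand side C2 is a ring carbon bonded to C6, which holds O4 there. On the right-hand side C2 is an inner carbon of the diene, between C3 and C6. Within the aryl group of the 2-methoxyphenyl member, the methoxy group stands on the carbon next to the one bonded to C2. Within the aryl group of the 3-nitrophenyl member, one ring carbon lies between the carbon with the nitro group and the carbon bonded to C2.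

Lower means further towards the negative; at 1.0 kcal/mol or less apart, two reaction energies are too close to call; the structures of reactants and products were optimised once, at B3LYP-D3(BJ)/def2-SVP, and both levels use them; either member's reaction energy is a difference between the separate, relaxed molecules of the two sides: right-hand side less left-hand side; only the level changes; the reaction energies stay electronic and in the gas phase.

Taken at M06-2X/def2-TZVP, the reaction energy is 13.9 kcal/mol in the 2-methoxyphenyl member's case and 12.1 kcal/mol in the 3-nitrophenyl member's, so that the 3-nitrophenyl member lies 1.8 kcal/mol lower.

The 2-methoxyphenyl member has a reaction energy of 11.7 kcal/mol at ωB97M-V/def2-TZVP, the 3-nitrophenyl member one of 10.0 kcal/mol; the 3-nitrophenyl member's reaction energy is the lower of the two, by 1.7 kcal/mol.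

The 3-nitrophenyl member's reaction energy less the 2-methoxyphenyl member's equals the energy of an exchange on paper, in which the 3-nitrophenyl member's reaction runs forwards and the 2-methoxyphenyl member's backwards.

On going from M06-2X/def2-TZVP to ωB97M-V/def2-TZVP the reaction energy of the 2-methoxyphenyl member shifts by -2.2 kcal/mol, the one of the 3-nitrophenyl member by -2.1 kcal/mol; the difference between the two changes by 0.1 kcal/mol, from -1.8 kcal/mol to -1.7 kcal/mol.

From 221 reactions of this class 240 pairs were formed and counted: signs aside, the median is 1.9 kcal/mol for a reaction energy's shift and 0.2 kcal/mol for a difference's change, and 0.7 kcal/mol bounds the change in eight pairs out of ten; a lower member is named at M06-2X/def2-TZVP in 108 pairs; at ωB97M-V/def2-TZVP that member stays lower in 101, gives way in none, and the call is too close in 7; this pair was itself counted.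

Given a further pair from this class, carry the difference at M06-2X/def2-TZVP over unchanged; eight times out of ten the difference at ωB97M-V/def2-TZVP lies within 0.7 kcal/mol of that; in 101 of the 108 ranked pairs the lower member stays the same; the 0.2 kcal/mol of a difference compares with 1.9 kcal/mol for a reaction energy on its own: at least double; agreement between the two settings is counted; the accuracy of either level is a separate matter.

This pair's own difference changes by 0.1 kcal/mol between the two settings, within the rule's 0.7 kcal/mol; and the 3-nitrophenyl member keeps the lower reaction energy from M06-2X/def2-TZVP to ωB97M-V/def2-TZVP.

How often such an estimate holds was counted on some computed cases of the class; for further cases it may hold less often.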